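Let us put both molecules on the board and read them as drawn. In `COC(=O)C[C:6]#[N+:8][S-:2]` a chain of three atoms carries the reaction: C6 at one end, N8 in the middle with its formal positive charge, and S2 at the other end with its formal negative charge. S2 bears nothing else. C6 bears a methylene group, and that methylene leads straight to the methyl ester group. In `[CH2:7]=[CH:1]OC(C)=O` we have two carbons joined by a double bond. C1 bears the acetoxy group through its oxygen, plus one hydrogen, and C7 is a bare methylene end.

Now the fork. The chain has two ends and the double bond has two ends, so there are two ways to lay one across the other. In the path named substituted carbon at carbon, C6-C1 forms and S2-C7 forms, and the acetoxy carbon ends up bonded to C6. That gives `COC(=O)C[C:6]1=[N:8][S:2][CH2:7][C@H:1]1OC(C)=O`. In the path named substituted carbon at sulfur, C6-C7 forms and S2-C1 forms, and the acetoxy carbon ends up bonded to S2. That gives `COC(=O)C[C:6]1=[N:8][S:2][C@H:1](OC(C)=O)[CH2:7]1`. On both paths C6-N8 drops to a double bond and C1-C7 drops to a single bond. Each product has a five-membered ring holding sulfur, nitrogen and three carbons.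

What would one expect from these structures alone? The forecaster reasoned that the acetoxy group on C1 would push electron density onto C7. That should make C7 the more nucleophilic end of the alkene. The forecaster judged that the ester group would leave the chain somewhat electron-poor. The alkene would then donate into the empty orbital of the chain. The forecaster assumed that the larger coefficient of that orbital would sit on C6 and not on S2. The forecaster argued that this should pair C6 with C7 and S2 with C1. It thought that C6 with its ester-bearing methylene would also come too near the acetoxy group if it bonded to C1. The forecaster expected that the path with the substituted carbon at sulfur would have the lower barrier.

What follows is electronic energy at ωB97M-V/def2-TZVP on geometries from B3LYP-D3(BJ)/def2-SVP in the gas phase wherever nothing else is named, with each barrier counted from the separated molecules. On the two barriers, the blind forecast that the substituted carbon at sulfur path would have the lower barrier does not hold: the barrier in electronic energy above the separated molecules at ωB97M-V/def2-TZVP//B3LYP-D3(BJ)/def2-SVP in the gas phase on the substituted carbon at carbon path, 6.2 kcal/mol, and that on the substituted carbon at sulfur path, 7.1 kcal/mol, are about the same.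

We go to the saddle points next. Charges are IAO charges and bond orders are Wiberg bond orders in the IAO basis, at B3LYP-D3(BJ)/def2-SVP. The transition state is early in both paths. We draw in the new bonds there, one path and then the other. C6-C1 has covered 31% of the way to its product bond order at the transition state of the substituted carbon at carbon path, and S2-C7 has covered 31% of the way to its product bond order. C6-C1 and S2-C7 are about equally far along at the transition state of the substituted carbon at carbon path. Across the board, on the other pairing, C6-C7 has covered 30% of the way to its product bond order at the transition state of the substituted carbon at sulfur path, and S2-C1 has covered 23% of the way to its product bond order.

Now we put the two barriers next to each other. The barrier in electronic energy above the separated molecules at ωB97M-V/def2-TZVP//B3LYP-D3(BJ)/def2-SVP in the gas phase of the substituted carbon at sulfur path and that of the substituted carbon at carbon path lie 0.9 kcal/mol apart, which counts as about the same. The substituted carbon at carbon path and the substituted carbon at sulfur path lie too close to name a winner.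

Charges come next, one atom at a time, and we begin at the carbon end of the chain: the charge on C6 at the transition state of the substituted carbon at carbon path, 0.11 e, is more negative than that at the transition state of the substituted carbon at sulfur path, 0.14 e. At the sulfur end, the charge on S2 at the transition state of the substituted carbon at carbon path, 0.05 e, is more positive than that at the transition state of the substituted carbon at sulfur path, -0.04 e.

Two comparisons remain. For the two products, the reaction energy in electronic energy between the separate, relaxed molecules of the two sides at ωB97M-V/def2-TZVP//B3LYP-D3(BJ)/def2-SVP in the gas phase on the substituted carbon at carbon path, -55.0 kcal/mol, and that on the substituted carbon at sulfur path, -55.8 kcal/mol, are about the same. Last, we go back to the energies of the geometry optimisations: the barrier in electronic energy above the separated molecules at B3LYP-D3(BJ)/def2-SVP in the gas phase on the substituted carbon at carbon path, 0.7 kcal/mol, and that on the substituted carbon at sulfur path, 0.9 kcal/mol, are about the same.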